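`C[Si](C)(C)Cc1ccc[n:6][c:2]1[N:8]=[N+:1]=[N-:3]>>C[Si](C)(C)Cc1ccc[n:6]2[c:2]1[n:8][n:1][n:3]2`

`c1coc(-c2ccc[n:6][c:2]2[N:8]=[N+:1]=[N-:3])c1>>c1coc(-c2ccc[n:6]3[n:3][n:1][n:8][c:2]23)c1`

As drawn, from left to right, either reaction is an azide-tetrazole ring closure.

Notes to self. Same in both: a pyridine ring with an azide on C2, the carbon bonded to ring nitrogen N6. The azide chain runs N8, N1, N3, with N8 on C2 and N3 as the free end. In the (trimethylsilyl)methyl member and the 2-furyl member alike, the free end bends back onto the ring nitrogen: N6-N3 forms, and no bond breaks as drawn. C2-N8 gains double-bond character.

The one changed group sits on the ring carbon next to C2. That carbon is bonded to C2, and C2 is bonded to N6, so the group stands on neither atom of the new bond. The carbon carrying it gains and loses no bond as drawn. In the (trimethylsilyl)methyl member, it carries a methylene linked to a silicon with three methyl groups. In the 2-furyl member, it carries a furan ring, attached directly through the carbon next to the furan oxygen.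

Each product has a five-membered ring of four nitrogens and one carbon, fused to the six-membered pyridine ring. Each keeps its group on the same ring carbon.

The two barriers have the same kind of zero: the reactant at its lowest located minimum; both kinds of energy rest on the geometries computed at B3LYP-D3(BJ)/def2-SVP, and the harmonic frequencies are computed there too; the numbers compared are barriers at B3LYP-D3(BJ)/def2-SVP in the gas phase; gaps of 1.0 kcal/mol or less are left uncalled; 298.15 K and 1 atm, ideal gas, are the conditions of the free energies.

In electronic energy, the (trimethylsilyl)methyl member has a barrier of 20.0 kcal/mol and the 2-furyl member one of 18.7 kcal/mol; the gap is 1.3 kcal/mol, and the lower barrier is the 2-furyl member's.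

In free energy the barrier is 20.3 kcal/mol for the (trimethylsilyl)methyl member and 19.2 kcal/mol for the 2-furyl member: the 2-furyl member has the lower barrier, by 1.1 kcal/mol.

Going from electronic energy to free energy, the barrier of the (trimethylsilyl)methyl member moves by +0.3 kcal/mol, that of the 2-furyl member by +0.5 kcal/mol; with its sign, as the 2-furyl member's barrier less the (trimethylsilyl)methyl member's, the gap reads -1.3 kcal/mol and then -1.1 kcal/mol: a move of 0.2 kcal/mol.

Taking the counted pairs of the class together, 424 pairs of 368 reactions, the same change of the kind of energy moves a barrier by 0.3 kcal/mol in the median and a pair's gap by 0.1 kcal/mol, sizes without sign; eight of ten gaps move by 0.3 kcal/mol or less; 82 of the pairs have a gap that is called in electronic energy: in free energy the order is kept in 79 of these, turned round in none and too close to call in 3; this pair is among those counted.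

As for a further pair of this class, the gap in free energy is usually found within 0.3 kcal/mol of the gap in electronic energy; against a gap's 0.1 kcal/mol, a barrier's own median move is 0.3 kcal/mol: twice as much or more; these numbers leave aside how near the harmonic treatment comes to the truth.

Here the gap moves by 0.2 kcal/mol, which is within the allowance of 0.3 kcal/mol; the pair's order holds: the 2-furyl member has the lower barrier in electronic energy and in free energy.

How often such an estimate holds was counted on some computed cases of the class; for further cases it may hold less often.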